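`C[C:8]1=[C:5](C)C[N:2]=[C:6](N)N1`

Let us begin with the bonds. Two have to be made: C6-C8 forms, and C5-N2 forms. You can follow this in the labelled reaction, `C[C:8]1=[C:5](C)C[N:2]=[C:6](N)N1>>C[C:8]12N[C:6]1(N)[N:2]1C[C:5]12C`.

What do you see in the reactant `C[C:8]1=[C:5](C)C[N:2]=[C:6](N)N1`? A six-membered ring. C8 and C5 share a double bond, and each carries a methyl group. N2 and C6 share a double bond as well, C6 bears an amino group, and a ring nitrogen with its hydrogen links C6 to C8. A methylene group links C5 to N2. What happens to the two double bonds? C8-C5 drops to a single bond, and C6-N2 drops to a single bond. The four electrons go into the two new bonds across the ring, so the product `C[C:8]12N[C:6]1(N)[N:2]1C[C:5]12C` holds small fused rings where one ring stood. At the saddle point the reacting atoms C8, C5, N2 and C6 form a ring of four atoms.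

Now you need an energy, and an energy needs a convention. Here it is: barriers are counted from the minimum at the reactant end of the path; unless something else is named they are given in electronic energy, in the gas phase, at B3LYP-D3(BJ)/def2-SVP. The saddle point and the minima on both sides of it were optimised there, and every other level is a single point on those geometries.

So what is open? How high is the barrier at each of the other levels? What does the reaction energy come to? And how much does the number move when the level changes?

Take the barriers one level after another. The calculation gives that with the saddle point and the minima on both sides kept as optimised at B3LYP-D3(BJ)/def2-SVP, the barrier in electronic energy above the minimum at the reactant end of the path in the gas phase comes to 107.0 kcal/mol at B3LYP/def2-SVP, 101.3 kcal/mol at M06-2X/def2-TZVP, 101.8 kcal/mol at ωB97M-V/def2-TZVP and 106.6 kcal/mol at B3LYP-D3(BJ)/def2-SVP.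

Next the reaction energies, in the same order. At the geometry's own level the calculation gives a reaction energy of 84.0 kcal/mol in electronic energy between the minima at the two ends of the path at B3LYP-D3(BJ)/def2-SVP in the gas phase. With the dispersion term left off it gives a reaction energy of 83.6 kcal/mol in electronic energy between the minima at the two ends of the path at B3LYP/def2-SVP//B3LYP-D3(BJ)/def2-SVP in the gas phase. The next functional yields a reaction energy of 75.8 kcal/mol in electronic energy between the minima at the two ends of the path at M06-2X/def2-TZVP//B3LYP-D3(BJ)/def2-SVP in the gas phase. The last one yields a reaction energy of 76.3 kcal/mol in electronic energy between the minima at the two ends of the path at ωB97M-V/def2-TZVP//B3LYP-D3(BJ)/def2-SVP in the gas phase.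

Now the shifts of the barrier. What does the dispersion term do? The calculation finds that at B3LYP-D3(BJ)/def2-SVP, in electronic energy, the D3(BJ) dispersion term moves the barrier, counted from the minimum at the reactant end of the path, by 0.4 kcal/mol, which counts as about the same. And the change of functional and basis set? According to the calculation, going from B3LYP-D3(BJ)/def2-SVP to M06-2X/def2-TZVP//B3LYP-D3(BJ)/def2-SVP, in electronic energy in the gas phase, lowers the barrier, counted from the minimum at the reactant end of the path, by 5.3 kcal/mol. For the last level, going from B3LYP-D3(BJ)/def2-SVP to ωB97M-V/def2-TZVP//B3LYP-D3(BJ)/def2-SVP, in electronic energy in the gas phase, lowers the barrier, counted from the minimum at the reactant end of the path, by 4.8 kcal/mol.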